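Could you show me how close a forecast from the structures alone came on this step?

Let us start with what the forecaster could see and what it could not. It had the structures, the bonds that change, the level, the medium and the question. It had no number of the calculation: no energy, no length and no bond order.

So take the same starting point yourself, and look at the drawing. The step, with labels on the reacting atoms, is `CO[C@@H:4]([CH:6]=[CH2:9])[CH2:3][C:7](OC)=[CH2:2]>>CO/[CH:4]=[CH:6]\[CH2:9][CH2:2][C:7](OC)=[CH2:3]`.

As drawn, from left to right, this step is a Cope rearrangement.

Read the reactant along its chain. C4 carries a methoxy group and is bonded to C6, and C6 is joined by a double bond to C9. C4 is also bonded to C3, and C3 is bonded to C7. C7 carries the second methoxy group and is joined by a double bond to C2. That makes a chain of six carbons running from C9 to C2, with a double bond at each end. In the drawn product, C9-C2 forms and C4-C3 breaks. C6-C4 rises to a double bond and C3-C7 rises to a double bond, while C9-C6 drops to a single bond and C7-C2 drops to a single bond.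

Now follow the forecaster through that drawing. The forecaster reasoned that the methoxy group on C4 would weaken C4-C3 and lower the barrier. It reasoned that this end of the ring would be looser at the saddle point, with C4-C3 noticeably stretched. The forecaster argued that the methoxy group on C7 should pull C9-C2 tighter. It concluded that the saddle point should be asymmetric, with the breaking bond longer than the forming one. The forecaster thought the product should be more stable than the reactant, since an allylic ether would become an enol ether. It expected a clearly exothermic step. The forecaster concluded that such a step with assisted bond breaking should have an early transition state. It expected a barrier below that of the unsubstituted parent.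

With those expectations on the table, we can turn to the calculation, one question at a time. The path has a single stage.

Take the new bond to begin with. For this bond the optimised structures have C9-C2 measuring 1.55 Å at the product end of the path and C9-C2 measuring 2.14 Å at the transition state. The forecast of 2.05 Å for C9-C2 was 0.09 Å too short, which counts as a hit.

Then comes the bond that breaks. Here the optimised structures have C4-C3 measuring 1.55 Å at the reactant end of the path and C4-C3 measuring 2.14 Å at the transition state. The forecast of 2.15 Å for C4-C3 was 0.01 Å too long, which counts as a hit.

Set the two side by side now. C9-C2 at the transition state, 2.14 Å, and C4-C3, 2.14 Å, are about the same.

Next we want the height of the climb, and for that we must first fix how energies are counted. Here the level is B3LYP-D3(BJ)/def2-TZVP//B3LYP-D3(BJ)/def2-SVP in the gas phase, energies are told in electronic energy and a barrier is measured from the minimum at the reactant end of the path, save where something else is named. The barrier in electronic energy above the minimum at the reactant end of the path in the gas phase, always with the saddle point and the minima on both sides as optimised at B3LYP-D3(BJ)/def2-SVP, comes to 32.7 kcal/mol at B3LYP-D3(BJ)/def2-SVP, 35.2 kcal/mol at B3LYP/6-31G(d), 32.0 kcal/mol at B3LYP-D3(BJ)/6-31G(d), 34.4 kcal/mol at PBE0-D3(BJ)/def2-SVP and 32.7 kcal/mol at B3LYP-D3(BJ)/def2-TZVP. The blind forecast of 28.0 kcal/mol for the barrier in electronic energy above the minimum at the reactant end of the path at B3LYP-D3(BJ)/def2-TZVP//B3LYP-D3(BJ)/def2-SVP in the gas phase was 4.7 kcal/mol too low.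

The step as a whole comes with a reaction energy that comes to -0.3 kcal/mol between the minima at the two ends of the path, in electronic energy at B3LYP-D3(BJ)/def2-TZVP//B3LYP-D3(BJ)/def2-SVP in the gas phase. At this level and between these minima, the step is less exothermic than the forecaster expected.

The remaining question is the look of the transition state, and for that we turn to bond orders. By bond order is meant the Wiberg bond order in the IAO basis, by charge the IAO charge, at B3LYP-D3(BJ)/def2-SVP. The two bonds of the drawn change in the sigma framework stand at a C9-C2 bond order of 0.44 at the transition state and a C4-C3 bond order of 0.43. One further pair stands at a C6-C4 bond order of 1.36 and a C3-C7 bond order of 1.37. The remaining pair stands at a C9-C6 bond order of 1.46 and a C7-C2 bond order of 1.39.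

How far have the bonds come by then? C9-C2 has covered 45% of the way to its product bond order, and C4-C3 has covered 55% of the way to its product bond order. The two forming and breaking bonds have made 50% of their change in bond order on average. On the position of the saddle point along the path, the blind forecast that the transition state would be early does not hold: this is a central transition state.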